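`C[N:4]([CH:3]=O)[CH2:1]C`

On N4 of the formamide `C[CH2:1][N:4](C)[CH:3]=O` sit three carbon groups: a methyl group, the formyl carbon C3, and C1, the methylene carbon of an ethyl group. The whole step, with its labels, is `C[N:4]([CH:3]=O)[CH2:1]C>>C/[N:4]=[CH:1]/C.O=[CH2:3]`. Its class: steps of two public data sets, computed anew, in which bonds between the same elements form, break and change their order in the same pattern.

What does each reacting atom carry in the reactant? C1 bears the methyl end of the ethyl group, the hydrogen H1 and a second hydrogen. C3 bears a double bond to oxygen and a hydrogen of its own. N4 is bonded to three carbons and bears no hydrogen.

Which bonds change? Two bonds break and one forms. C1-H1 breaks, and C3-H1 forms, so H1 leaves the ethyl group and ends on the formyl carbon. N4-C3 breaks, and the formyl carbon parts from the nitrogen. C1-N4 rises to a double bond. The double bond from C3 to oxygen is drawn alike on both sides.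

What is new in the products? One product is the imine `C/[CH:1]=[N:4]/C`, in which C1 now bears its methyl group and one hydrogen, and N4 keeps its methyl group as its one remaining single-bonded partner. The other is formaldehyde, `[CH2:3]=O`, in which C3 bears oxygen and two hydrogens, the former H1 being one of them.

What shape do the reacting atoms take between these ends? At the saddle point C1, H1, C3 and N4 form a ring of four atoms, which runs from C1 through H1 to C3, on to N4 and back to C1.

Electronic energies in the gas phase, barriers from the minimum at the reactant end of the path; both levels on geometries from B3LYP-D3(BJ)/def2-SVP. At B3LYP/def2-SVP this step's barrier is 86.4 kcal/mol, at B3LYP-D3(BJ)/def2-SVP 86.3 kcal/mol: a move by -0.1 kcal/mol. The 86 steps of its class computed alike show -0.3 kcal/mol in the median for that change, eight of ten between -0.7 kcal/mol and +0.2 kcal/mol: this step lies inside that span. A small median move, -0.3 kcal/mol: what counts on a next step of this class computed alike is the allowance, 0.5 kcal/mol around the barrier at B3LYP/def2-SVP with the median added: it held in eight of ten or more of these steps. For this step the sum is 86.1 kcal/mol and the barrier at B3LYP-D3(BJ)/def2-SVP 86.3 kcal/mol: 0.2 kcal/mol apart, within the allowance; with nothing added the two barriers lie 0.1 kcal/mol apart; this step is one of the 86 steps counted.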